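Let us read the changing bonds straight off the drawing: `O=C[C:8]([CH:3]=[CH2:5])=[CH2:7].c1csc([CH:2]=[O:6])c1>>O=C[C:8]1=[CH:3][CH2:5][C@@H:2](c2cccs2)[O:6][CH2:7]1`. A diene bearing a formyl group meets a thiophene ring bearing an aldehyde group, and the aldehyde's carbon-oxygen double bond adds across the methylene ends of the diene. Two bonds form, C5-C2 and C7-O6, and a six-membered ring with one oxygen closes. In the calculation, where the path begins, the two partners lie side by side in one complex.

Atom by atom, the IAO charge, at B3LYP-D3(BJ)/def2-SVP, in e at the reactant end of the path, then at the transition state, then at the product end: C5 -0.27, -0.31, -0.27; C3 -0.14, -0.08, -0.07; C8 -0.03, -0.10, -0.08; C7 -0.25, -0.08, -0.05; C2 0.25, 0.14, 0.10; O6 -0.40, -0.37, -0.39.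

C2 is the carbonyl carbon of the aldehyde, bonded to the thiophene ring and to O6, and among the labelled atoms C2 has become more negative by 0.11 e on the way to the transition state, more than any other. C7 is the methylene end on C8, the diene carbon that carries the formyl group, and we see that on the way to the transition state C7 has become more positive by 0.17 e: the largest such shift among the labelled atoms. Most of the shift in charge on the labelled atoms is done by the transition state.

The Wiberg bond orders (IAO basis, at B3LYP-D3(BJ)/def2-SVP) of the bonds that change, again at the reactant end of the path, the transition state and the product end: C5-C2 0.00, 0.30, 0.96; C7-O6 0.00, 0.54, 0.96; C3-C8 1.07, 1.32, 1.78; C5-C3 1.91, 1.56, 1.04; C8-C7 1.79, 1.28, 1.01; C2-O6 1.83, 1.38, 0.96.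

We have one new bond from carbon to carbon and one from carbon to oxygen; which of them, C5-C2 or C7-O6, has the transition state carried along? C7-O6 joins the carbonyl oxygen to the methylene next to the formyl-bearing carbon, C5-C2 joins the carbonyl carbon to the vinyl group's methylene, and among the bonds that form or break the one furthest along at the transition state is C7-O6, which forms, at 57% of its change in bond order; the one least far along is C5-C2, which forms, at 31%.

At C2 and at C7 a new bond meets a double bond of the drawing. Reactant end of the path, transition state, product end: in that order, the sum of the Wiberg orders of the changing bonds that end at one atom: C2 (C5-C2 and C2-O6): 1.83, 1.68, 1.92, the transition state's the lowest of the three; C7 (C7-O6 and C8-C7): 1.79, 1.82, 1.97, the transition state's neither the lowest nor the highest of the three by as much as 0.10.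

The reacting atoms form a ring of six at the exo transition state, and for the climb to it the calculation finds a 24.9 kcal/mol barrier in electronic energy above the separated molecules at ωB97M-V/def2-TZVP//B3LYP-D3(BJ)/def2-SVP in the gas phase.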